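`CC[C:7]#[CH:2].Cl[B:5](Cl)[Cl:8]`

Three bonds have to be made or broken, C2-B5, C7-Cl8 and B5-Cl8, in `CC[C:7]#[CH:2].Cl[B:5](Cl)[Cl:8]>>CC/[C:7](=[CH:2]/[B:5](Cl)Cl)[Cl:8]`. As drawn, from left to right, this step is a haloboration of an alkyne, boron and the halogen adding to one side over four centres. The alkyne `[CH:2]#[C:7]CC` is a terminal one: C2 is the end carbon and carries a hydrogen, and C7 is the inner carbon and carries an ethyl group. The boron partner `Cl[B:5](Cl)[Cl:8]` is boron trichloride, with B5 bearing three chlorines, Cl8 among them. C2-B5 forms between the end carbon and boron, C7-Cl8 forms between the inner carbon and one of those chlorines, and B5-Cl8 breaks. C2-C7 drops from a triple to a double bond. The product `CC/[C:7]([Cl:8])=[CH:2]/[B:5](Cl)Cl` has boron with its two remaining chlorines on C2, and C7 bears Cl8 beside the ethyl group. Electronic energies in the gas phase, barriers from the separated molecules; both levels on geometries from B3LYP-D3(BJ)/def2-SVP. At B3LYP-D3(BJ)/def2-SVP this step's barrier is 7.1 kcal/mol, at B3LYP-D3(BJ)/def2-TZVP 10.6 kcal/mol: a move by +3.5 kcal/mol. In its class the 87 steps computed alike have a median move of +4.1 kcal/mol; eight of ten of those steps lie between +2.8 kcal/mol and +5.2 kcal/mol: this step lies inside that span. The class's median added to the barrier at B3LYP-D3(BJ)/def2-SVP estimates the barrier at B3LYP-D3(BJ)/def2-TZVP for a next step computed alike, 1.3 kcal/mol being the allowance: no fewer than eight of ten counted steps lay within the allowance. The bare distance between this step's two barriers is 3.5 kcal/mol; the median puts the sum at 11.2 kcal/mol, a distance of 0.6 kcal/mol: within the allowance. This step belongs to the 87 steps counted.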